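The ring to keep in mind for `CS/[CH:6]=[CH:4]/[CH2:8][O:5][CH:7]=[CH2:2]>>CS[C@@H:6]([CH2:2][CH:7]=[O:5])[CH:4]=[CH2:8]` is the one at the saddle point: six reacting atoms, C2, C7, O5, C8, C4 and C6, in a boat. Now the reactant, read along its chain from the sulfur end. A methylthio group sits on C6, C6 is doubly bonded to C4, C4 is joined to the methylene C8, C8 to the ether oxygen O5, O5 to C7, and C7 is doubly bonded to the terminal methylene C2. So this is an allyl vinyl ether with sulfur on the allyl end, and the double bond at C4-C6 is drawn trans. Count along the chain from C2 to C6 and there are six atoms, both ends included. C2-C6 forms. Across the ring from it, O5-C8 breaks. The other four bonds of the ring change order, in alternation. C7-O5 rises to a double bond, so C7 is now an aldehyde carbon and O5 its carbonyl oxygen. C2-C7 drops to a single bond. C8-C4 rises to a double bond, and C4-C6 drops to a single bond, so C4 and C8 are now a vinyl group with C8 as its terminal methylene. The sulfur stays on C6 from reactant to product, and no bond to it changes. Read the product, `[CH2:8]=[CH:4][C@H:6]([CH2:2][CH:7]=[O:5])SC`, from C6: it carries the methylthio group, a hydrogen, the vinyl group and the C2 methylene that leads on to the aldehyde. C6 starts as an alkene carbon and ends as a stereocentre. Reactant and product are isomers, so this is a Claisen rearrangement of the ether. What remains for the calculation is how high the barrier to this reorganisation is.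

Energies are electronic, at B3LYP-D3(BJ)/def2-SVP; the barrier is counted from the minimum at the reactant end of the path; each number in a solvent rests on single points at the gas-phase geometries and is set against the gas phase; 0.5 kcal/mol or less counts as about the same. For this step the calculation finds a barrier of 30.8 kcal/mol in the gas phase. C2 and C6 share no bond in the reactant and share one in the product. The conductor-like model lowers the barrier by 2.0 kcal/mol in acetonitrile and lowers it by 1.0 kcal/mol in toluene. SMD lowers the barrier by 1.7 kcal/mol in acetonitrile and lowers it by 1.1 kcal/mol in toluene. The conductor-like model and SMD lie within 0.5 kcal/mol of each other in the barrier, for each solvent. O5 is bonded to two carbons in the reactant and to C7 alone in the product. Charges are IAO charges. The labelled atoms are the vinyl carbons C2 and C7, the ether oxygen O5 and the allyl carbons C8, C4 and C6; at them C2-C6 forms, O5-C8 breaks, C7-O5 and C8-C4 rise to double bonds, and C2-C7 and C4-C6 drop to single bonds. At the transition state the labelled atoms bear 0.18 e more charge, signs aside, than at the reactant end of the path. In every 100 steps computed alike whose labelled atoms bear over 0.10 e more charge, signs aside, at the transition state, acetonitrile in the conductor-like model lowers the barrier in 64, raises it in 16 and leaves it about the same in 20: this step belongs to the 64 with the lower barrier; in SMD acetonitrile lowers this step's barrier.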